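`C#[C:1][CH:10]([OH:6])[NH:4][C:3](C)=[O:5]`

Question: what does the step below do at its named atoms, and how high is its barrier?

An ethynyl group sits on C10 beside a hydroxyl group, and N4 links C10 to the acetyl carbon C3 in the step drawn as `C#[C:1][CH:10]([OH:6])[NH:4][C:3](C)=[O:5]>>C#[C:1][C:3](C)([OH:5])[NH:4][CH:10]=[O:6]`. The class of this step gathers steps that start from one molecule, drawn from two public data sets and recomputed at one level, in each of which, as here, a carbon-carbon bond forms, a hydrogen-oxygen bond forms, a carbon-carbon bond breaks, a hydrogen-oxygen bond breaks, a carbon-oxygen single bond becomes a double bond and a carbon-oxygen double bond becomes a single bond. For the class it counts which bonds change and which of them share an atom, nothing else in the molecule; no member has more than 10 non-hydrogen atoms.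

The reactant is one open-chain molecule, and C1 is the inner carbon of its ethynyl group. C10 also bears one hydrogen, and O6-H6 is its hydroxyl group. N4 bears one hydrogen. C3 bears a methyl group and the carbonyl oxygen O5, which makes the N4 and C3 end an amide. As drawn, C1 and C3 are linked through C10 and N4 alone.

In the step, C10-C1 breaks and C3-C1 forms, and O6-H6 breaks and O5-H6 forms. C10-O6 rises to a double bond and C3-O5 drops to a single bond. New in the product `C#[C:1][C:3](C)([OH:5])[NH:4][CH:10]=[O:6]` is a carbon C3 bearing the ethynyl group, the methyl group, the hydroxyl group O5-H6 and N4, and a formyl group on N4 made of C10, its hydrogen and O6.

In this class one molecule passes through the saddle point; level, geometries and harmonic frequencies: B3LYP-D3(BJ)/def2-SVP, gas phase; both barriers count from the minimum at the reactant end of the path. A barrier with zero-point energy is the electronic barrier plus the change in the energy that vibrations retain at absolute zero. This step's barrier goes from 65.9 kcal/mol in electronic energy to 63.5 kcal/mol with zero-point energy: by -2.4 kcal/mol. 162 steps counted for the class: a median correction of -3.3 kcal/mol, four in five between -4.6 kcal/mol and -2.2 kcal/mol; this step's correction lies inside that range. With only the electronic barrier of a further step in hand: take off 3.3 kcal/mol, keep 1.3 kcal/mol as margin; at least four of five counted steps lay inside. Applied here the rule yields 62.6 kcal/mol, the calculation 63.5 kcal/mol; that leaves 0.9 kcal/mol, which is inside the margin.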